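In `C/[N:1]=[N+:7](\C)[N-:6]C(=O)C(F)(F)F.C[CH:4]=[CH2:3]>>C[N:1]1[N:7](C)[N:6](C(=O)C(F)(F)F)[C@@H:4](C)[CH2:3]1`, methyl groups sit on N1 and N7 of a chain of three nitrogens; N7, the middle atom, carries a formal positive charge, and N6 carries a formal negative charge and a trifluoroacetyl group, attached through its carbonyl carbon. The second molecule is propene, whose double bond joins C4, bearing a methyl group and one hydrogen, to C3, a methylene end. The step drawn here, read from left to right, is a 1,3-dipolar cycloaddition of an azimine to an alkene.

The product side holds one molecule, a saturated five-membered ring of three nitrogens and two carbons, with no formal charge on any atom. Two bonds are new: N1-C3 forms between the methyl-bearing end of the nitrogen chain and the methylene end of propene, and N6-C4 forms between the acylated nitrogen and the methyl-bearing alkene carbon. N1-N7, a double bond in the azimine, drops to a single bond, and C3-C4 drops to a single bond too. No connection between atoms is lost. C4 is a stereocentre in the product, drawn as one configuration, with N6, C3, a methyl group and a hydrogen as its four substituents.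

Only the level of the energy changes: the geometries are those of B3LYP-D3(BJ)/def2-SVP; a reaction energy is the difference between the separate, relaxed molecules of the two sides; the energies are electronic, in the gas phase. For this step the calculation gives a reaction energy of -40.9 kcal/mol at B3LYP/def2-SVP and of -49.9 kcal/mol at B3LYP-D3(BJ)/def2-SVP; that is a shift of -9.0 kcal/mol. Within the class, over 232 counted steps, the median shift is -9.4 kcal/mol, with eight of ten between -10.9 kcal/mol and -7.8 kcal/mol; this step, one of those counted, lies inside that span. With a further step of this class in hand, the class's rule gives its reaction energy at B3LYP-D3(BJ)/def2-SVP as the one at B3LYP/def2-SVP less 9.4 kcal/mol, give or take 1.6 kcal/mol, that span's farthest reach from its median; it is the shift's spread that the margin measures: how near either level comes to the true value is another matter. For this step the rule yields -40.9 kcal/mol less 9.4 kcal/mol, that is -50.3 kcal/mol; at B3LYP-D3(BJ)/def2-SVP the calculation gives -49.9 kcal/mol, 0.4 kcal/mol away, inside the margin.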